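What could the forecaster see, and what could it not see? It saw the structures, the bonds that change, the level, the medium and what was asked. It saw no number of the calculation, neither an energy nor a distance.

What is drawn? The step reads `CC(C)(C)[S@:3](=[O:7])[S:1][CH2:4]c1cc(F)cc(F)c1>>CC(C)(C)[S:3][OH:7].Fc1cc(F)cc([CH:4]=[S:1])c1`.

As drawn, from left to right, this step is a syn elimination of a thiosulfinate over five centres, giving a thiocarbonyl compound and a sulfenic acid.

Which atoms take part? S3 carries the tert-butyl group, the oxygen O7 and a single bond to S1. S1 is bonded to C4, and C4 bears H4, a second hydrogen and a phenyl ring with two fluorine atoms. H4-O7 forms, while H4-C4 and S1-S3 break. C4-S1 rises to a double bond and S3-O7 drops to a single bond. The reacting atoms O7, S3, S1, C4 and H4 form a ring of five atoms at the transition state.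

How high should the step be? The forecaster reasoned that the ring on C4 would pull electron density away from that carbon. It reasoned that this should make H4 somewhat more acidic and should ease the loss of that hydrogen. It thought that the same ring would also conjugate with the forming carbon-sulfur double bond. The forecaster argued that a sulfur-sulfur bond would be weak next to a carbon-sulfur bond and cheap to break. It expected the new pi system to be weak, so the step should not be strongly downhill. The forecaster judged that these effects should shade its figure for the barrier a little downward.

What should the saddle point look like? The forecaster pictured the hydrogen about midway between C4 and O7, with H4-O7 stretched beyond its final length. It expected S1-S3 to be stretched considerably beyond its equilibrium value. The forecaster reasoned that bond breaking and bond making would run roughly in step. It concluded that the transition state should be central in a modestly endothermic step.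

How high is the climb in the calculation? Unless something else is named, barriers are counted from the reactant at its lowest located minimum and given in electronic energy, in the gas phase, at ωB97M-V/def2-TZVP//B3LYP-D3(BJ)/def2-SVP. The calculation gives a barrier of 23.9 kcal/mol in electronic energy above the reactant at its lowest located minimum at ωB97M-V/def2-TZVP//B3LYP-D3(BJ)/def2-SVP in the gas phase. The blind forecast of 30.0 kcal/mol for the barrier in electronic energy above the reactant at its lowest located minimum at ωB97M-V/def2-TZVP//B3LYP-D3(BJ)/def2-SVP in the gas phase came out 6.1 kcal/mol too high. Over the whole step there is a reaction energy of 19.6 kcal/mol in electronic energy between the separate, relaxed molecules of the two sides at ωB97M-V/def2-TZVP//B3LYP-D3(BJ)/def2-SVP in the gas phase.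

Where does the transferring hydrogen stand? It begins on carbon, with H4-C4 measuring 1.10 Å at the reactant end of the path. Next comes H4-C4 measuring 1.38 Å at the transition state, with H4-O7 measuring 1.22 Å. The forecast of 1.35 Å for H4-O7 came out 0.13 Å too long. The path closes with H4-O7 measuring 0.98 Å at the product end of the path.

Now the sulfur-sulfur bond. It begins with S1-S3 measuring 2.24 Å at the reactant end of the path. Then comes S1-S3 measuring 2.53 Å at the transition state. The forecast of 2.55 Å for S1-S3 came out 0.02 Å too long, which counts as a hit.

What do the electrons do at the saddle point? Charges are IAO charges and bond orders are Wiberg bond orders in the IAO basis, at B3LYP-D3(BJ)/def2-SVP. The computed structure has a bond order of 0.46 for H4-O7 at the transition state, beside a bond order of 0.42 for H4-C4. The bond order of H4-C4 at the transition state, 0.42, and that of S1-S3, 0.47, are about the same. Beside these stand a bond order of 1.30 for C4-S1 at the transition state and a bond order of 1.10 for S3-O7.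

Charges come next, atom by atom. S3 and O7 begin with a charge of 0.90 e on S3 at the reactant end of the path and a charge of -0.80 e on O7. Then stand a charge of 0.67 e on S3 at the transition state and a charge of -0.65 e on O7.

How far has each bond come, and what kind of saddle point is this? H4-O7 stands at 54% of its change in bond order, H4-C4 stands at 56% of its change in bond order and S1-S3 stands at 45% of its change in bond order. On average the three forming and breaking bonds stand at 52% of their change in bond order, with a synchronicity of 0.94 at the transition state. H4-C4 and H4-O7 are about equally far along at the transition state, and along the path H4-C4 and H4-O7 change together. Along the path the bonds change in one stage. The blind forecast that the transition state would be central holds: the saddle point is central.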